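I start from the drawing: `F/[CH:4]=[CH:9]/[CH:2]=[CH2:1].Clc1ccccc1[CH:6]=[O:3]>>F[C@@H:4]1[CH:9]=[CH:2][CH2:1][O:3][C@@H:6]1c1ccccc1Cl`. The diene runs C1, C2, C9, C4. Fluorine sits on C4. C1 is a bare methylene end. The aldehyde carbon is C6, and its oxygen is O3. In this member C6 carries a 2-chlorophenyl ring. The second member keeps that diene and takes `C[Si](C)(C)C[CH:6]=[O:3]` as its aldehyde. There C6 carries a (trimethylsilyl)methyl group. That is the one change. It sits directly on C6, an atom that gains a bond. C4-C6 forms, and C1-O3 forms. C6-O3 drops to a single bond. C9-C2 rises to a double bond, while C1-C2 and C4-C9 drop to single bonds. I count the product ring: C4, C9, C2, C1, O3, C6, six atoms.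

What should the group on C6 do? The forecaster reasoned that the aldehyde would act as the electron-poor partner. It reasoned that the (trimethylsilyl)methyl group would behave as an alkyl donor and push electron density toward C6. The forecaster expected that arm to get in the way over the diene as well. The forecaster expected the 2-chlorophenyl ring to pull the acceptor orbital of the carbonyl down through conjugation and through its chlorine. The forecaster concluded that the 2-chlorophenyl member should reach its transition state more easily, and it guessed the size of the gap.

Here the level is ωB97M-V/def2-TZVP//B3LYP-D3(BJ)/def2-SVP in the gas phase, energies are told in electronic energy and a barrier is measured from the separated molecules, save where something else is named. On the ordering of the two barriers, the blind forecast that the 2-chlorophenyl member would have the lower barrier holds: the barrier in electronic energy above the separated molecules at ωB97M-V/def2-TZVP//B3LYP-D3(BJ)/def2-SVP in the gas phase for the 2-chlorophenyl member, 25.7 kcal/mol, is lower than that for the (trimethylsilyl)methyl member, 28.4 kcal/mol. The blind forecast of 2.5 kcal/mol for the gap by which the 2-chlorophenyl member would lie below the other, both barriers taken in electronic energy above the separated molecules at ωB97M-V/def2-TZVP//B3LYP-D3(BJ)/def2-SVP in the gas phase, came out 0.2 kcal/mol too small, which counts as a hit. Member against member, the barrier in electronic energy above the separated molecules at ωB97M-V/def2-TZVP//B3LYP-D3(BJ)/def2-SVP in the gas phase of the (trimethylsilyl)methyl member lies 2.7 kcal/mol above that of the 2-chlorophenyl member.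

Now I go to the transition states. I fix my terms: the bond orders are of Wiberg's kind, in the IAO basis, at B3LYP-D3(BJ)/def2-SVP. C6 carries the changed group. My question goes to C4-C6, the bond it forms. Across the pair, the two members are about the same in the mean share of their change in bond order that the two forming bonds have made, the share of its change in bond order that C4-C6 has made and the synchronicity, all at the transition state. Then I turn to the oxygen end of the ring. There C1-O3 has made 45% of its change in bond order at the transition state of the 2-chlorophenyl member, and C1-O3 has made 40% of its change in bond order at the transition state of the (trimethylsilyl)methyl member. Within the chlorophenyl member I compare the two forming bonds: C1-O3 and C4-C6 are about equally far along at the transition state of the 2-chlorophenyl member. I place each saddle point on its path: the transition state is central in both members.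

Next I look at where the step ends. Here the reaction energy in electronic energy between the separate, relaxed molecules of the two sides at ωB97M-V/def2-TZVP//B3LYP-D3(BJ)/def2-SVP in the gas phase for the (trimethylsilyl)methyl member, -23.8 kcal/mol, is higher than that for the 2-chlorophenyl member, -26.3 kcal/mol. I look at the barriers once more: the barrier in electronic energy above the separated molecules at B3LYP-D3(BJ)/def2-SVP in the gas phase for the 2-chlorophenyl member, 19.9 kcal/mol, is lower than that for the (trimethylsilyl)methyl member, 22.4 kcal/mol.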